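`Br[c:1]1[cH:5][cH:9]o[cH:7]1.O=C/[CH:8]=[CH:4]/C(F)(F)F`

Six atoms carry every change of bonding in this step, and at the saddle point they close a ring: C9, C5, C1 and C7 of the bromofuran `Brc1ccoc1`, and C8 and C4 of the aldehyde `O=C/C=C/C(F)(F)F`. The labelled equation is `Br[c:1]1[cH:5][cH:9]o[cH:7]1.O=C/[CH:8]=[CH:4]/C(F)(F)F>>O=C[C@@H:8]1[C@@H:7]2O[C@@H:9]([CH:5]=[C:1]2Br)[C@H:4]1C(F)(F)F`. In the furan, C9 and C7 are the two carbons bonded to the ring oxygen, and C1 carries the bromine. In the aldehyde, C8 bears the formyl group and C4 the trifluoromethyl group. Two bonds form: C9-C4 is a new bond, and C7-C8 is a new bond. Inside the furan, C9-C5 drops to a single bond and C1-C7 drops to a single bond, while C5-C1 rises to a double bond. C4-C8 drops to a single bond. The product `O=C[C@H:8]1[C@H:4](C(F)(F)F)[C@@H:9]2[CH:5]=[C:1](Br)[C@H:7]1O2` is a bicycle in which the oxygen bridges C7 and C9, with bromine still on C1. The saddle point located for this step has the exo shape, and the aldehyde is s-cis in it.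

The saddle point, the two reactants and the product were each optimised at a single level, and every other level is a single-point energy on those structures. How high does the saddle point lie above the two free molecules, and how does that number depend on the level named with it? As a convention, what follows is electronic energy at B3LYP-D3(BJ)/def2-SVP in the gas phase wherever nothing else is named, with each barrier counted from the separated molecules. At the geometry's own level the climb amounts to a 9.5 kcal/mol barrier in electronic energy above the separated molecules at B3LYP-D3(BJ)/def2-SVP in the gas phase, and the step ends with a reaction energy of -14.5 kcal/mol in electronic energy between the separate, relaxed molecules of the two sides at B3LYP-D3(BJ)/def2-SVP in the gas phase.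

The other two levels of the same functional come next. One of them returns a 9.1 kcal/mol barrier in electronic energy above the separated molecules at B3LYP-D3(BJ)/6-31G(d)//B3LYP-D3(BJ)/def2-SVP in the gas phase; going from B3LYP-D3(BJ)/def2-SVP to B3LYP-D3(BJ)/6-31G(d)//B3LYP-D3(BJ)/def2-SVP, in electronic energy in the gas phase, moves the barrier, counted from the separated molecules, by 0.5 kcal/mol, which counts as about the same. For the product side it yields a reaction energy of -15.9 kcal/mol in electronic energy between the separate, relaxed molecules of the two sides at B3LYP-D3(BJ)/6-31G(d)//B3LYP-D3(BJ)/def2-SVP in the gas phase. The triple-zeta single points come to a 14.7 kcal/mol barrier in electronic energy above the separated molecules at B3LYP-D3(BJ)/def2-TZVP//B3LYP-D3(BJ)/def2-SVP in the gas phase. Here going from B3LYP-D3(BJ)/def2-SVP to B3LYP-D3(BJ)/def2-TZVP//B3LYP-D3(BJ)/def2-SVP, in electronic energy in the gas phase, raises the barrier, counted from the separated molecules, by 5.2 kcal/mol. The corresponding result for the whole step is a reaction energy of -8.1 kcal/mol in electronic energy between the separate, relaxed molecules of the two sides at B3LYP-D3(BJ)/def2-TZVP//B3LYP-D3(BJ)/def2-SVP in the gas phase.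

Three further levels remain. The calculation finds a 9.7 kcal/mol barrier in electronic energy above the separated molecules at M06-2X/6-31G(d)//B3LYP-D3(BJ)/def2-SVP in the gas phase, along with a reaction energy of -20.3 kcal/mol in electronic energy between the separate, relaxed molecules of the two sides at M06-2X/6-31G(d)//B3LYP-D3(BJ)/def2-SVP in the gas phase. Against the geometry's own level, going from B3LYP-D3(BJ)/def2-SVP to M06-2X/6-31G(d)//B3LYP-D3(BJ)/def2-SVP, in electronic energy in the gas phase, moves the barrier, counted from the separated molecules, by 0.1 kcal/mol, which counts as about the same. Then comes a 10.2 kcal/mol barrier in electronic energy above the separated molecules at PBE0-D3(BJ)/def2-TZVP//B3LYP-D3(BJ)/def2-SVP in the gas phase, paired with a reaction energy of -18.6 kcal/mol in electronic energy between the separate, relaxed molecules of the two sides at PBE0-D3(BJ)/def2-TZVP//B3LYP-D3(BJ)/def2-SVP in the gas phase. In this case going from B3LYP-D3(BJ)/def2-SVP to PBE0-D3(BJ)/def2-TZVP//B3LYP-D3(BJ)/def2-SVP, in electronic energy in the gas phase, moves the barrier, counted from the separated molecules, by 0.6 kcal/mol, which counts as about the same. The remaining single points produce a 13.9 kcal/mol barrier in electronic energy above the separated molecules at ωB97M-V/def2-TZVP//B3LYP-D3(BJ)/def2-SVP in the gas phase and a reaction energy of -18.0 kcal/mol in electronic energy between the separate, relaxed molecules of the two sides at ωB97M-V/def2-TZVP//B3LYP-D3(BJ)/def2-SVP in the gas phase. As computed, going from B3LYP-D3(BJ)/def2-SVP to ωB97M-V/def2-TZVP//B3LYP-D3(BJ)/def2-SVP, in electronic energy in the gas phase, raises the barrier, counted from the separated molecules, by 4.4 kcal/mol.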